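The step joins two molecules, `Cl[C:7]#[N+:5][O-:8]` and `O=C1C=C(Cl)C(=O)[CH:3]=[CH:6]1`. In the first, C7 carries a chlorine and is tied to N5, which bears a positive formal charge and holds the negatively charged O8. In the second, a six-membered ring with two carbonyl groups, C3 and C6 are joined by a double bond, each carries one hydrogen, and each sits next to a carbonyl carbon. The ring's other double bond carries the chlorine and takes no part.

What must happen is plain from the product `O=C1C=C(Cl)C(=O)[C@@H:3]2[C:7](Cl)=[N:5][O:8][C@H:6]12`. C7-C3 forms and O8-C6 forms. C3-C6 drops to a single bond, and C7-N5 drops from a triple to a double bond. The reacting atoms make a ring of five atoms at the saddle point.

How high should the climb be? The forecaster reasoned that the two carbonyl groups lower the empty orbital of the double bond, so that the filled orbital of the three-atom partner would interact with it strongly. It thought the chlorine on that partner would polarize it further. The forecaster expected additions of this type to be easy in general.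

How much energy should be released? The forecaster argued that two pi bonds are traded for two sigma bonds, which should release much energy. It expected the lost conjugation with the carbonyl groups to take something back.

An energy needs a convention: unless something else is named, an energy here is an electronic energy at ωB97M-V/def2-TZVP on geometries from B3LYP-D3(BJ)/def2-SVP in the gas phase, and a barrier is counted from the separated molecules. For this saddle point the calculation finds a barrier in electronic energy above the separated molecules at ωB97M-V/def2-TZVP//B3LYP-D3(BJ)/def2-SVP in the gas phase that comes to 6.0 kcal/mol. On the height of the climb, the blind forecast of 12.0 kcal/mol for the barrier in electronic energy above the separated molecules at ωB97M-V/def2-TZVP//B3LYP-D3(BJ)/def2-SVP in the gas phase lies 6.0 kcal/mol over the calculated value. The blind forecast of -36.0 kcal/mol for the reaction energy in electronic energy between the separate, relaxed molecules of the two sides at ωB97M-V/def2-TZVP//B3LYP-D3(BJ)/def2-SVP in the gas phase lies 14.0 kcal/mol over the calculated value.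

What does the same saddle point cost in other kinds of energy? With vibrations included, going from electronic energy to electronic energy with zero-point energy at B3LYP-D3(BJ)/def2-SVP in the gas phase moves the barrier, counted from the separated molecules, by 0.7 kcal/mol, which counts as about the same. One kind further on, going from electronic energy to enthalpy at B3LYP-D3(BJ)/def2-SVP in the gas phase moves the barrier, counted from the separated molecules, by 0.2 kcal/mol, which counts as about the same.

The free energy of activation is the difference in free energy between the saddle point and the chosen starting point, thermal and entropic terms included. Here going from electronic energy to free energy (harmonic, 1 atm) at B3LYP-D3(BJ)/def2-SVP in the gas phase raises the barrier, counted from the separated molecules, by 14.0 kcal/mol. With the other treatment of the low modes, going from electronic energy to free energy (low modes after Grimme, 1 atm) at B3LYP-D3(BJ)/def2-SVP in the gas phase raises the barrier, counted from the separated molecules, by 13.6 kcal/mol. Changing the standard state leaves a barrier in free energy (harmonic, 1 M) above the separated molecules at ωB97M-V/def2-TZVP//B3LYP-D3(BJ)/def2-SVP in the gas phase that comes to 18.1 kcal/mol.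

From where is the count taken? There is a second starting point. From there one obtains a barrier in electronic energy above the complex of the two partners at ωB97M-V/def2-TZVP//B3LYP-D3(BJ)/def2-SVP in the gas phase that comes to 12.3 kcal/mol. In free energy the same zero yields a barrier in free energy (harmonic, 1 M) above the complex of the two partners at ωB97M-V/def2-TZVP//B3LYP-D3(BJ)/def2-SVP in the gas phase that comes to 14.3 kcal/mol. At the level of the geometries, counted from the complex of the two partners the barrier in electronic energy at B3LYP-D3(BJ)/def2-SVP in the gas phase is 8.4 kcal/mol higher than counted from the separated molecules. The depth of the complex is no sharp number here: in a double-zeta basis close partners borrow each other's basis functions, and that lowers both the complex and the transition state by a few kcal/mol against the separated molecules.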